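`[H]/N=[C:3](\[CH:5]=[C:7](C)C)[NH:2]C`

What does swapping one hydrogen for an amino group on C5 do to the closure of a four-membered ring? The hydrogen member runs `[H]/N=[C:3](\[CH:5]=[C:7](C)C)[NH:2]C>>[H]/N=[C:3]1\[CH-:5][C:7](C)(C)[N@H+:2]1C`, and the amino member runs `[H]/N=[C:3](\[C:5](N)=[C:7](C)C)[NH:2]C>>[H]/N=[C:3]1\[C-:5](N)[C:7](C)(C)[N@@H+:2]1C`. Both start from an open chain. C3 carries a double bond to a nitrogen bearing a hydrogen, and that double bond is drawn on both sides of the arrow. C3 also carries N2, with its methyl group, and C5, which is double-bonded to C7. Two methyl groups sit on C7. In both members N2 reaches across to C7, and N2-C7 forms as the new bond. C5-C7 drops to a single bond. The product is drawn with a ring of N2, C3, C5 and C7, a positive charge on N2 and a negative charge on C5.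

The one change sits on C5. The hydrogen member has a hydrogen there, the amino member an amino group. C5 is itself a reacting atom, bonded directly to C7, the carbon that takes the new bond, and it is the atom drawn with the negative charge in the product. What does a group in that spot do to the barrier? What happens at the two ends of the new bond? Where on the path does each transition state fall, and where does each step end?

The barrier comes next. Unless something else is named, an energy here is an electronic energy at ωB97M-V/def2-TZVP on geometries from B3LYP-D3(BJ)/def2-SVP in the gas phase, and a barrier is counted from the minimum at the reactant end of the path. From the hydrogen member to the amino member the barrier in electronic energy above the minimum at the reactant end of the path at ωB97M-V/def2-TZVP//B3LYP-D3(BJ)/def2-SVP in the gas phase goes up by 3.0 kcal/mol, from 57.9 kcal/mol to 60.9 kcal/mol.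

Now the transition states, with one word on terms. By bond order is meant the Wiberg bond order in the IAO basis, by charge the IAO charge, at B3LYP-D3(BJ)/def2-SVP. Take the carbon end of the new bond, the atom right beside the changed group. The charge on C7 at the transition state of the amino member, 0.17 e, is more negative than that at the transition state of the hydrogen member, 0.21 e. At N2, the other end of N2-C7, the calculation puts -0.23 e on N2 at the transition state of the hydrogen member and -0.21 e on N2 at the transition state of the amino member.

Where along the path do the two saddle points stand? The transition state of the hydrogen member is central, and the transition state of the amino member is late.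

And the far end of each step, the charged ring? The reaction energy in electronic energy between the minima at the two ends of the path at ωB97M-V/def2-TZVP//B3LYP-D3(BJ)/def2-SVP in the gas phase for the hydrogen member, 42.6 kcal/mol, is lower than that for the amino member, 45.3 kcal/mol.

One last look at the barriers, taken from the method that supplied the structures. There the hydrogen member has a barrier for the hydrogen member of 57.9 kcal/mol in electronic energy above the minimum at the reactant end of the path at B3LYP-D3(BJ)/def2-SVP in the gas phase. Beside it, the amino member has a barrier for the amino member of 61.6 kcal/mol in electronic energy above the minimum at the reactant end of the path at B3LYP-D3(BJ)/def2-SVP in the gas phase.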